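`[CH2:5]=[N+:7]=[N-:3].C[Si](C)(C)/[CH:8]=[CH:9]/C>>C[Si](C)(C)[C@@H:8]1[N:3]=[N:7][CH2:5][C@H:9]1C`

`[CH2:5]=[N+:7]=[N-:3].C/[CH:9]=[CH:8]/C>>C[C@H:9]1[CH2:5][N:7]=[N:3][C@@H:8]1C`

As drawn, from left to right, either reaction is a 1,3-dipolar cycloaddition of a diazo compound to an alkene.

What stays the same in both reactions is diazomethane: a methylene carbon C5 joined to the middle nitrogen N7, which carries a formal plus charge, and on to the end nitrogen N3, which carries a formal minus charge. The alkene core is also shared: C8 and C9 are joined by a double bond, each holds one hydrogen, C9 carries a methyl group, and the two substituents lie trans across the double bond. The one change is the group on C8. In the trimethylsilyl member, that group is trimethylsilyl, attached through silicon; in the methyl member, it is a methyl group. C8 is itself a reacting atom, one that takes on a new bond, so the changed group sits directly on a reacting carbon. In both members, two bonds form: C5-C9 and N3-C8. C5-N7 drops to a single bond, and C9-C8 drops to a single bond. No atom leaves. Each product is a five-membered ring of C8, N3, N7, C5 and C9 with a nitrogen-nitrogen double bond and no formal charges.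

The zero of both barriers is the separated molecules; a gap is called only where it is larger than 1.0 kcal/mol; the barriers are given at B3LYP-D3(BJ)/def2-SVP, in the gas phase, all of them; one set of geometries, from B3LYP-D3(BJ)/def2-SVP, serves both kinds of energy, and the harmonic frequencies come from there too; to get the zero-point-corrected energy, the harmonic vibrations' zero-point energy is added to the electronic energy. In electronic energy, the trimethylsilyl member has a barrier of 11.6 kcal/mol and the methyl member one of 15.4 kcal/mol: the two lie 3.8 kcal/mol apart, and the trimethylsilyl member has the lower barrier. The barriers in the zero-point-corrected energy are 13.6 kcal/mol for the trimethylsilyl member and 17.3 kcal/mol for the methyl member; the gap is 3.7 kcal/mol, and the lower barrier is the trimethylsilyl member's. The barriers move by +2.0 kcal/mol for the trimethylsilyl member and by +1.9 kcal/mol for the methyl member between electronic energy and the zero-point-corrected energy; with its sign, as the methyl member's barrier less the trimethylsilyl member's, the gap reads +3.8 kcal/mol and then +3.7 kcal/mol: a move of 0.1 kcal/mol. With 122 pairs of 139 reactions of this class counted, the sizes of the moves have these medians: 1.9 kcal/mol for a barrier, 0.2 kcal/mol for a gap; for eight of ten gaps the move is 0.3 kcal/mol or less; 102 of the pairs have a gap that is called in electronic energy: in the zero-point-corrected energy the order is kept in 102 of these, turned round in none and too close to call in none; this pair is one of those counted. As for a further pair of this class, what the gap is in electronic energy serves as the estimate in the zero-point-corrected energy, and eight of ten stay within 0.3 kcal/mol of that; a single barrier is another matter: its median move, 1.9 kcal/mol, is at least twice the gap's, 0.2 kcal/mol; what is counted is what the change of the kind of energy does to a pair's gap, not the error of the harmonic treatment. With 0.1 kcal/mol, the move of this pair's gap lies within the allowance of 0.3 kcal/mol; the pair's order holds: the trimethylsilyl member has the lower barrier in electronic energy and in the zero-point-corrected energy.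

How often such an estimate holds was counted on some computed cases of the class; for further cases it may hold less often.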